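No bond has to break in `COC(=O)[c:1]1[n:3][n:9][cH:5][n:11][n:7]1.COB(OC)[C:6]#[CH:10]>>COB(OC)[C:6]1=[CH:10][C@@H:5]2[N:9]=[N:3][C@@:1]1(C(=O)OC)[N:7]=[N:11]2`; two have to form, C1-C6 and C5-C10.

The step drawn here, read from left to right, is a Diels-Alder reaction of an azine with an alkyne.

What are the two molecules? The azine is a six-membered ring of two carbons and four nitrogens, running C1, N3, N9, C5, N11, N7 and back to C1. The nitrogens stand as two adjacent pairs, N3 with N9 and N7 with N11. C1 bears a methyl ester group and C5 bears a hydrogen. The alkyne has its triple bond between C6 and C10. C6 bears a boron atom with two methoxy groups, and C10 bears a hydrogen.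

Which atoms of the one molecule meet which atoms of the other? C1 of the azine meets C6 of the alkyne, and C5 meets C10, so the alkyne spans the ring from one carbon to the other.

How do the bonds already present change? In the ring, C1-N3, C1-N7, N9-C5 and N11-C5 each drop to a single bond. N3-N9 and N7-N11 each rise to a double bond. C6-C10 drops to a double bond.

What is new in the product? It is a bicyclic cage, with C1 and C5 as bridgeheads joined by three bridges of two atoms each. C1 now bears the ester group, two nitrogens and C6; C5 bears its hydrogen, two nitrogens and C10.

Harmonic frequencies, geometries and energies all come from B3LYP-D3(BJ)/def2-SVP, gas phase; both barriers are heights above the separated molecules; throughout this class two molecules meet at the saddle point.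

Vibrations keep half a quantum each even at absolute zero: the zero-point energy; its change on the way to the saddle point goes into the barrier.

+1.1 kcal/mol: that is the correction of this step, whose barrier is 5.4 kcal/mol in electronic energy and 6.5 kcal/mol with zero-point energy.

Among 182 steps of this class the correction runs from +0.8 kcal/mol to +1.5 kcal/mol in four cases of five, with +1.1 kcal/mol as its median; the step told here lies inside that range.

The electronic barrier of a further step, raised by 1.1 kcal/mol, estimates the barrier with zero-point energy; the margin, 0.4 kcal/mol, was enough for at least four in five counted steps.

5.4 kcal/mol plus 1.1 kcal/mol makes 6.5 kcal/mol; computed: 6.5 kcal/mol; the gap, 0.0 kcal/mol, lies inside the margin.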